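The forecaster thought at once of a ring closure between a dipole and a triple bond. I follow that thought before I touch any number.

Let me fix the names. In the calculation partner A is `[CH2-:2]/[N+:8](C)=[CH:7]/C#N`, which bears C2, C7 and N8, and partner B is `C[C:9]#[C:1]C#N`, which bears C1 and C9. On partner A, C2 is a bare methylene end with the formal negative charge. C7 bears a cyano group. N8 sits between them and bears a methyl group. On partner B, C1 bears a cyano group and C9 bears a methyl group. C7-C1 forms. C2-C9 forms. The product is `CC1=C(C#N)[C@@H](C#N)N(C)C1`, a five-membered ring.

Now the reasoning from the structures alone. The forecaster reasoned that the cyano group on C7 would pull negative charge away from that end. It reasoned that C2 should therefore carry the greater nucleophilic character and should reach out first. The forecaster argued that the cyano group on C1 would make the remote carbon C9 the electrophilic site. It expected C1 to accept the developing negative charge next to its cyano group. From this the forecaster concluded that C2-C9 should be the shorter contact at the transition state and that C7-C1 should be the longer one.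

On the energy, the forecaster judged that such a dipole with such an alkyne should meet a low barrier. It thought that the cyano group on the dipole would dampen its nucleophilicity somewhat. It thought that the methyl group on C9 would add some resistance, so the barrier should sit above the lowest cases. With long forming bonds and a strongly exothermic step, the forecaster expected an early transition state.

I commit to that and open the geometry. I take one bond at a time. The optimised saddle point has a C7-C1 distance of 2.65 Å at the transition state. On this contact, the forecast of 2.50 Å for C7-C1 was 0.15 Å too short, which counts as a hit. The other contact comes next, and the same structure shows a C2-C9 distance of 2.33 Å. The forecast of 2.20 Å for C2-C9 was 0.13 Å too short, which counts as a hit.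

The saddle point carries a single imaginary frequency of 268i cm-1. Within that mode, C2-C9 makes up 79% of the stretching of the two forming bonds in the imaginary mode.

How far have the bonds come? One convention is needed: by bond order is meant the Wiberg bond order in the IAO basis, by charge the IAO charge, at B3LYP-D3(BJ)/def2-SVP. By that count, C7-C1 has covered 14% of the way to its product bond order at the transition state, and C2-C9 has covered 24% of the way to its product bond order. I also note that the two forming bonds have made 19% of their change in bond order on average. As to where the saddle point lies on the path, the blind forecast that the transition state would be early holds: the transition state is early.

What about electron flow between the two molecules? Computed at the saddle point, partner A has given up 0.17 e of charge at the transition state. The frontier orbitals give the direction, because the gap from the HOMO of partner A to the LUMO of partner B at B3LYP-D3(BJ)/def2-SVP, 4.0 eV, is smaller than the gap from the HOMO of partner B to the LUMO of partner A at B3LYP-D3(BJ)/def2-SVP, 6.5 eV.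

Now the energies. A second convention: energies are given in electronic energy at ωB97M-V/def2-TZVP//B3LYP-D3(BJ)/def2-SVP in the gas phase, unless something else is named, and a barrier is counted from the complex of the two partners. The step ends with a -74.8 kcal/mol reaction energy in electronic energy between the minima at the two ends of the path at ωB97M-V/def2-TZVP//B3LYP-D3(BJ)/def2-SVP in the gas phase. Other functionals give me a spread for the climb. One of them returns a 3.5 kcal/mol barrier in electronic energy above the complex of the two partners at PBE0-D3(BJ)/def2-TZVP//B3LYP-D3(BJ)/def2-SVP in the gas phase. Another returns a 6.9 kcal/mol barrier in electronic energy above the complex of the two partners at ωB97X-D/def2-TZVP//B3LYP-D3(BJ)/def2-SVP in the gas phase. The climb I keep for the end is a 5.6 kcal/mol barrier in electronic energy above the complex of the two partners at ωB97M-V/def2-TZVP//B3LYP-D3(BJ)/def2-SVP in the gas phase. For this quantity, the blind forecast of 9.0 kcal/mol for the barrier in electronic energy above the complex of the two partners at ωB97M-V/def2-TZVP//B3LYP-D3(BJ)/def2-SVP in the gas phase was 3.4 kcal/mol too high.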